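Student: Looking only at `N=C(N)N` and `C=C(C)C`, how high would you put the barrier for handing an amino group and a hydrogen over to the alkene, and what does the saddle point look like?

Let me take you through it the way a forecaster did who saw nothing but the drawn structures. The forecaster thought at once of a group transfer through a ring. Here is the labelled reaction, so that we speak of the same atoms: `N=[C:9]([NH2:8])[NH2:3].C[C:1](C)=[CH2:4]>>N=[C:9]=[NH:8].C[CH:1](C)[CH2:4][NH2:3]`. Reading it off the drawing, C1-H8 forms and C4-N3 forms, while N8-H8 breaks and C9-N3 breaks. The products are `N=[C:9]=[NH:8]` and `C[CH:1](C)[CH2:4][NH2:3]`. The reacting atoms C1, C4, N3, C9, N8 and H8 form a ring of six atoms at the transition state.

Now the reasoning toward the barrier. The forecaster argued that the step would destroy the conjugation of the first reactant and would leave a cumulated product of high energy. It reasoned that turning the alkene's pi bond into two sigma bonds would repay only part of that cost. The forecaster judged the regiochemistry to be unfavourable as well, since the hydrogen would go to the substituted carbon and the nitrogen to the terminal one. Any positive charge was expected to sit on the primary carbon. The forecaster thought the alkene unactivated, and it thought the lone pair on N3 a weak nucleophile, tied up in conjugation. It mistakenly pictured N3 as something like five-coordinate while exchanging one carbon for the other, though its hydrogens and both carbons make it at most four-coordinate. From all this a very high barrier was expected.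

Then the look of the saddle point. The forecaster reasoned that a costly step with a poor leaving arrangement should have a product-like transition state. The bond from C9 to N3 was expected to be stretched a long distance beyond its normal length. The forecaster assumed that the hydrogen would sit roughly between N8 and C1, so that the bond from N8 to H8 should be clearly elongated.

Bond orders (Wiberg, IAO basis) and IAO charges are ours, at B3LYP-D3(BJ)/def2-SVP on the geometries of the RGD1 data set. The saddle point and the energies are that set's own: electronic energies at B3LYP-D3/TZVP in the gas phase, each side as the set optimised it, each molecule on its own. The set assigned the saddle point to this reaction with a trained classifier, and it reports no path followed from it at a DFT level.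

Begin with the geometry of the ring. For the bond that hands over the hydrogen, the optimised structure has an N8-H8 distance of 1.46 Å at the transition state. On that distance, the forecast of 1.35 Å for N8-H8 was 0.11 Å too short, which counts as a hit. The other bond that breaks lies between the central carbon and the departing amino group, and here the saddle point shows a C9-N3 distance of 1.47 Å. The forecast of 2.00 Å for C9-N3 was 0.53 Å too long. The two forming bonds complete the picture, with a C1-H8 distance of 1.27 Å and a C4-N3 distance of 1.97 Å.

Lengths alone do not tell you what share of its change each bond has made, and the bond orders speak to that. For the two breaking bonds, the bond order of N8-H8 at the transition state, 0.35, is smaller than that of C9-N3, 0.94. Expressed as shares, N8-H8 has made 62% of its change in bond order at the transition state, and C9-N3 has made 16% of its change in bond order. On the forming side, C1-H8 has made 57% of its change in bond order, and C4-N3 has made 49% of its change in bond order. Three statements can be made about the bond to the amino group: at the transition state, C1-H8 is further along than C9-N3, at the transition state, C9-N3 is less advanced than C4-N3, and at the transition state, C9-N3 is less advanced than N8-H8. As one figure for the whole ring, on average the four forming and breaking bonds stand at 46% of their change in bond order at the transition state. Regarding where the saddle point stands between the two sides, the blind forecast that the transition state would be late does not hold: this is a central transition state.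

Last come the energies, which is what you asked about at the beginning. Between reactants and products the calculation finds a reaction energy of 8.7 kcal/mol. For the way back there is a 45.4 kcal/mol reverse barrier above the separate products. In the forward direction the step has a 54.1 kcal/mol barrier above the separate reactants. Against this figure, the blind forecast of 75.0 kcal/mol for the barrier was 20.9 kcal/mol too high.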